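At the reactant end of the path no bond has yet started to change, and the reaction as drawn is `Brc1cccc([C:8]2=[CH:2][C:1](=[O:9])[C:3](=[O:6])[O:10]2)c1>>Brc1cccc([C:8]([CH:2]=[C:1]=[O:9])=[O:10])c1.[C-:3]#[O+:6]`. The reactant `[O:9]=[C:1]1[CH:2]=[C:8](c2cccc(Br)c2)[O:10][C:3]1=[O:6]` is a single five-membered ring, built from C8, C2, C1, C3 and O10 in that order. As drawn, from left to right, this step is a loss of carbon monoxide from a furan-2,3-dione to an alpha-oxoketene. The ring holds a carbon-carbon double bond between C8 and C2, and two adjacent carbonyl carbons, C1 and C3, which carry the exocyclic oxygens O9 and O6. O10 is the one ring oxygen; it links C3 to C8, and with O6 on C3 it makes up the ester group of the ring. C1 stands between C2 and C3 as a ketone carbon. C2 bears one hydrogen beyond its two ring neighbours. C8 bears the one carbon substituent of the ring, a phenyl group with bromine in the meta position, and its ring neighbours are C2 and O10. C1 and C3 bear nothing beyond their carbonyl oxygens and their ring neighbours.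

Two bonds break, both at C3: O10-C3 and C3-C1. C3 and O6 then leave the ring as carbon monoxide, `[C-:3]#[O+:6]`. C3-O6 rises to a triple bond, drawn with a formal negative charge on C3 and a formal positive charge on O6. O10 stays on C8, and O10-C8 rises to a double bond, which makes C8 a ketone carbon bearing the bromophenyl group. C2-C8 drops to a single bond. C1-C2 rises to a double bond. C1, now without C3, is joined to C2 and O9 alone, and its two double bonds form the ketene unit of the alpha-oxoketene `[O:9]=[C:1]=[CH:2][C:8](=[O:10])c1cccc(Br)c1`. O9 is drawn doubly bonded to C1 on both sides of the arrow. The remaining atoms of the ring now form an open chain, running O10, C8, C2, C1, O9, with the oxygens at its two ends. The hydrogen on C2 and the phenyl group on C8 stay where they are. No pair of atoms unbonded in the reactant becomes bonded, so every other change is a change of order among bonds already present.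

Counted from the minimum at the reactant end of the path, the energies are electronic, at B3LYP-D3(BJ)/def2-SVP in the gas phase; how far a bond has come is measured by the share made of its change in Wiberg bond order from end to end of the path. 28.0 kcal/mol is the barrier, +18.6 kcal/mol the reaction energy. The saddle point in numbers: O10-C3 2.07 Å (bond order 0.25) and C3-C1 2.07 Å (bond order 0.36). 67%: so far, on the mean, the two breaking bonds have come at the saddle point; over 158 steps of the class, computed alike, the median is 69%, and the middle eight tenths run from 65% to 74%: this step lies inside that span. Halved at the median of their reaction energies, +18.8 kcal/mol, these steps show a median of 67% at the saddle points of the less uphill half and of 72% in the other half: in this class the bonds have come less far at the saddle points of the less uphill steps; this step is of the less uphill half. From class to class: of the 87 classes computed alike, the third whose median reaction energies are the most downhill (-107.9 kcal/mol to -31.5 kcal/mol) has its classes' saddle points at a median of 27%, the middle third 39%, the third at the uphill end (-9.5 kcal/mol to +39.7 kcal/mol) 51%; this step's class, at +18.8 kcal/mol, is of the last third; for related steps textbooks know this direction, the more downhill the earlier the saddle point, as the Hammond postulate. Of every 100 steps of this step's class 78 have the bond in O10-C3's place further along at the saddle point, 0 the one in C3-C1's place, and in 22 the two are level or no call can be made; in this step O10-C3 is the further along.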